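Bonds to make and break, read off the drawing: `O=c1o[cH:5][cH:1][c:7](-c2ccccc2)[cH:9]1.CO[C:2]#[CH:8]>>CO[C:2]1=[CH:8][C@@H:9]2C(=O)O[C@H:5]1[CH:1]=[C:7]2c1ccccc1`. As drawn, from left to right, this step is a Diels-Alder reaction of a 2-pyrone with an alkyne.

Two bonds form, C9-C8 and C5-C2, and the drawing marks none as breaking outright. Everything else is a change of bond order between atoms that are already joined.

The pyrone is `O=c1[cH:9][c:7](-c2ccccc2)[cH:1][cH:5]o1`, a six-membered ring of five carbons and one oxygen, with a carbonyl group on the ring carbon next to that oxygen. Going round from the ring oxygen on its other side, the atoms run C5, C1, C7, C9, and then back to the carbonyl carbon. C5 bears a hydrogen and is bonded to the ring oxygen. C1 bears a hydrogen, C7 bears a phenyl group, and C9 bears a hydrogen and is bonded to the carbonyl carbon. Written with localised double bonds, the diene is C1-C5 and C9-C7, linked through the single bond C7-C1, and its two ends are C5 and C9.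

The alkyne is `[CH:8]#[C:2]OC`. C2 bears a methoxy group, C8 bears a hydrogen, and C8-C2 is the triple bond. The labels pair C8 with C9 and C2 with C5, so the methoxy-bearing carbon ends up bonded to the carbon next to the ring oxygen.

Now the order changes. C1-C5 drops to a single bond, C9-C7 drops to a single bond, and C7-C1 rises to a double bond. C8-C2, triple in the alkyne, is a double bond in the product.

The product is `CO[C:2]1=[CH:8][C@@H:9]2C(=O)O[C@H:5]1[CH:1]=[C:7]2c1ccccc1`, a bridged bicycle with C5 and C9 as bridgeheads, each still bearing its hydrogen and drawn as a stereocentre. Three bridges link them: the ring oxygen with the carbonyl carbon, then C1 and C7 with the phenyl group on C7, and C2 and C8 with the methoxy group on C2.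

Counted from the separated molecules; in this class two molecules meet at the saddle point; all at B3LYP-D3(BJ)/def2-SVP, geometries and harmonic frequencies too, as ideal gases at 298.15 K and 1 atm each. Added here are the changes in zero-point energy and thermal enthalpy and the entropy term, which is minus the temperature times the change in entropy. The barrier goes from 17.9 kcal/mol in electronic energy to 31.2 kcal/mol in free energy: by +13.3 kcal/mol. By itself the entropy term is +13.1 kcal/mol: two molecules that moved freely are one unit at the saddle point, and that motion is now vibration. Over 157 counted reactions of the class: a median of +13.5 kcal/mol, +12.4 kcal/mol to +14.8 kcal/mol for four in five; here it lies inside that range. A margin of 1.3 kcal/mol around the electronic barrier plus 13.5 kcal/mol took in at least four in five of these reactions: keep it for a further reaction. For this reaction the sum is 31.4 kcal/mol, the computed barrier 31.2 kcal/mol: a gap of 0.2 kcal/mol, inside the margin.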